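Start with what is drawn, and with nothing beyond it: `CC(=O)OCc1ccc[c:9]([N:7]=[N+:3]=[N-:2])[n:4]1>>CC(=O)OCc1ccc[c:9]2[n:7][n:3][n:2][n:4]12`. The azide group sits on C9, and C9 is the ring carbon directly bonded to the ring nitrogen N4. The other ring neighbour of N4 carries a methylene group, and that methylene group bears the acetate ester. Along the azide chain, N7 is attached to C9, N3 stands in the middle and N2 is the terminal nitrogen. What must happen? The new bond N4-N2 forms, and it closes a ring. The drawn product has a five-membered ring, made of one carbon and four nitrogens, fused to the six-membered ring. As drawn, from left to right, this step is an azide-tetrazole ring closure.

Before trusting any energy, a sceptic asks where the structures came from. The saddle point and the minima on both sides were optimised at B3LYP-D3(BJ)/def2-SVP, and every other level named here is a single point on those structures. Three things remain open. How high is the barrier at the level of the structures themselves? What do the other levels give for the same saddle point? Which sign does the reaction energy carry at each level?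

Unless something else is named, an energy here is an electronic energy at B3LYP-D3(BJ)/def2-SVP in the gas phase, and a barrier is counted from the reactant at its lowest located minimum. The starting figure from the calculation is a barrier of 20.6 kcal/mol in electronic energy above the reactant at its lowest located minimum at B3LYP-D3(BJ)/def2-SVP in the gas phase. What remains once the dispersion term is taken away? The answer is a barrier of 21.5 kcal/mol in electronic energy above the reactant at its lowest located minimum at B3LYP/def2-SVP//B3LYP-D3(BJ)/def2-SVP in the gas phase. The next level keeps the basis set and changes the functional. Its result is a barrier of 22.0 kcal/mol in electronic energy above the reactant at its lowest located minimum at ωB97X-D/def2-SVP//B3LYP-D3(BJ)/def2-SVP in the gas phase. The last level differs in both functional and basis set. There the calculation arrives at a barrier of 19.8 kcal/mol in electronic energy above the reactant at its lowest located minimum at ωB97M-V/def2-TZVP//B3LYP-D3(BJ)/def2-SVP in the gas phase.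

Now the two ends of the step: where does the product lie against the reactant? The level of the structures gives a reaction energy in electronic energy between the separate, relaxed molecules of the two sides at B3LYP-D3(BJ)/def2-SVP in the gas phase that comes to 1.2 kcal/mol. Taking away the dispersion term gives a reaction energy in electronic energy between the separate, relaxed molecules of the two sides at B3LYP/def2-SVP//B3LYP-D3(BJ)/def2-SVP in the gas phase that comes to 1.4 kcal/mol. The third level gives a reaction energy in electronic energy between the separate, relaxed molecules of the two sides at ωB97X-D/def2-SVP//B3LYP-D3(BJ)/def2-SVP in the gas phase that comes to -2.9 kcal/mol. The fourth gives a reaction energy in electronic energy between the separate, relaxed molecules of the two sides at ωB97M-V/def2-TZVP//B3LYP-D3(BJ)/def2-SVP in the gas phase that comes to -4.6 kcal/mol.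

One question is left for the barrier: how large is each shift against the level of the structures? The dispersion term comes first: at B3LYP-D3(BJ)/def2-SVP, in electronic energy, the D3(BJ) dispersion term moves the barrier, counted from the reactant at its lowest located minimum, by 1.0 kcal/mol, which counts as about the same. For the level that keeps the basis set, in electronic energy in the gas phase, the change from B3LYP-D3(BJ)/def2-SVP to ωB97X-D/def2-SVP//B3LYP-D3(BJ)/def2-SVP raises the barrier, counted from the reactant at its lowest located minimum, by 1.4 kcal/mol. For the last level, in electronic energy in the gas phase, the change from B3LYP-D3(BJ)/def2-SVP to ωB97M-V/def2-TZVP//B3LYP-D3(BJ)/def2-SVP moves the barrier, counted from the reactant at its lowest located minimum, by 0.7 kcal/mol, which counts as about the same.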